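A: Take `C[C:8]([O:1][C@H:7](c1cccc(Cl)c1)[CH:4]=[CH2:3])=[CH2:2]>>C[C:8](=[O:1])[CH2:2][CH2:3]/[CH:4]=[CH:7]/c1cccc(Cl)c1`. O1 bridges C8 and C7. C8 bears a methyl group and the methylene end C2, while C7 carries a hydrogen, a chlorinated phenyl ring and the vinyl group made of C4 and C3.

B: And the drawn changes?

A: C2-C3 forms and O1-C7 breaks. C8-O1 rises to a double bond and C7-C4 rises to a double bond, while C2-C8 and C4-C3 each drop to a single bond.

A: As drawn, from left to right, this step is a Claisen-type [3,3]-sigmatropic rearrangement of an allyl vinyl or allyl aryl ether, sulfide or amine.

B: What would one expect from those groups?

A: The forecaster argued that the aryl group on C7 should stabilise any positive or radical character at C7 as O1-C7 lengthens. It reasoned that the new conjugation with that ring would reward the cleavage. The forecaster thought that the carbonyl forming at O1 would favour an uneven course. The cleavage of O1-C7 should therefore run ahead of the formation of C2-C3.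

B: And the position of the saddle point?

A: The forecaster expected it to be central, since the ketone and the conjugated alkene should both be only partly formed there.

B: The barrier and the number of stages?

A: The forecaster reasoned that the boat form of the ring would add a penalty to a barrier already eased by the substituents. The forecaster pictured a single stage with no intermediate and no shoulder.

B: Let us walk the path. Which bonds do we track?

A: C2-C3 and O1-C7. Energies are given in electronic energy at B3LYP-D3(BJ)/def2-SVP in the gas phase and a barrier is counted from the minimum at the reactant end of the path, unless something else is named. This step's numbers are for its boat transition state. The bond orders are of Wiberg's kind, in the IAO basis. For C2-C3 and O1-C7, 27% into the stretch of the path in which the bonds change, the electronic energy at B3LYP-D3(BJ)/def2-SVP in the gas phase stands at 23.4 kcal/mol above the minimum at the reactant end of the path; C2-C3 is 2.73 Å long (bond order 0.10), O1-C7 is 1.81 Å long (0.58).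

B: Where does the transition state lie?

A: 40% of the stretch of the path in which the bonds change lies before the transition state. The blind forecast that the transition state would be central holds: early or late is judged here by the bond orders: on average the two forming and breaking bonds have come 40% of their way at the transition state (early under 40%, late over 60%), which makes it central; the place on the way, in per cent of the stretch, is a second measure.

B: How high is it?

A: The calculation finds a barrier of 32.7 kcal/mol in electronic energy above the minimum at the reactant end of the path at ωB97M-V/def2-TZVP//B3LYP-D3(BJ)/def2-SVP in the gas phase. Beside it stands a barrier of 25.2 kcal/mol in electronic energy above the minimum at the reactant end of the path at B3LYP-D3(BJ)/def2-SVP in the gas phase. The blind forecast of 32.0 kcal/mol for the barrier in electronic energy above the minimum at the reactant end of the path at B3LYP-D3(BJ)/def2-SVP in the gas phase was 6.8 kcal/mol too high.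

B: Do C2-C3 and O1-C7 change together or one after the other?

A: The blind forecast that O1-C7 would change before C2-C3 along the path holds: along the path C2-C3 lags behind O1-C7. O1-C7 is half changed at 34% of the stretch of the path in which the bonds change, and C2-C3 is half changed at 62% of that stretch.

B: How many stages does the path have?

A: The blind forecast that the path would run in one stage holds: the path runs in one stage.

B: What do C2-C3 and O1-C7 look like beyond the saddle point?

A: 50% into the stretch of the path in which the bonds change, the electronic energy at B3LYP-D3(BJ)/def2-SVP in the gas phase stands at 24.3 kcal/mol above the minimum at the reactant end of the path; C2-C3 is 2.47 Å long (bond order 0.33), O1-C7 is 2.10 Å long (0.26). The path goes on beyond the point at 50% of that stretch: the energy there is still 48.6 kcal/mol above the minimum at the product end of the path. The step as a whole comes with a reaction energy that comes to -24.3 kcal/mol in electronic energy between the minima at the two ends of the path at B3LYP-D3(BJ)/def2-SVP in the gas phase.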